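`C/C=C(C)/[O+]=[CH:2]\[NH:1][O-:4]`

One bond has to be made in this step: C2-O4 forms, and the drawn structures show nothing that breaks. In the reactant `C/C=C(C)/[O+]=[CH:2]\[NH:1][O-:4]` the carbon C2 is doubly bonded to a positively charged oxygen that carries the butenyl group, and it is singly bonded to N1. N1 in turn holds a hydrogen and the negatively charged oxygen O4. Charge and counter-charge thus stand within one chain, separated by C2 and N1. When O4 reaches across N1 to C2, the formal charges vanish, the carbon-oxygen double bond to the butenyl oxygen becomes a single bond, and the product `C/C=C(\C)O[CH:2]1[O:4][NH:1]1` is a neutral ether that bears a ring of C2, N1 and O4. At the saddle point the reacting atoms form a ring of three atoms.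

The saddle point and the minima on both sides of it were optimised at B3LYP-D3(BJ)/def2-SVP in the gas phase; the two further levels enter as single points on those geometries. Two questions are open. How high is the climb to this closure? How much does the answer move when the level is exchanged while the structures stay as they are?

A convention is needed at this point: unless something else is named, an energy here is an electronic energy at B3LYP-D3(BJ)/def2-SVP in the gas phase, and a barrier is counted from the minimum at the reactant end of the path. For the closure of O4 onto C2 the calculation gives a 44.9 kcal/mol barrier in electronic energy above the minimum at the reactant end of the path at B3LYP-D3(BJ)/def2-SVP in the gas phase. The single point that comes next gives a 45.0 kcal/mol barrier in electronic energy above the minimum at the reactant end of the path at B3LYP/def2-SVP//B3LYP-D3(BJ)/def2-SVP in the gas phase. The third level gives a 42.9 kcal/mol barrier in electronic energy above the minimum at the reactant end of the path at M06-2X/def2-TZVP//B3LYP-D3(BJ)/def2-SVP in the gas phase.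

The energy between the two minima is a separate matter. The geometry's own level gives a 6.0 kcal/mol reaction energy in electronic energy between the minima at the two ends of the path at B3LYP-D3(BJ)/def2-SVP in the gas phase. The second level yields a 5.5 kcal/mol reaction energy in electronic energy between the minima at the two ends of the path at B3LYP/def2-SVP//B3LYP-D3(BJ)/def2-SVP in the gas phase. The third yields a -1.7 kcal/mol reaction energy in electronic energy between the minima at the two ends of the path at M06-2X/def2-TZVP//B3LYP-D3(BJ)/def2-SVP in the gas phase.

There remain the shifts of the barrier against the geometry's own level, taken in the same order. According to the calculation, going from B3LYP-D3(BJ)/def2-SVP to B3LYP/def2-SVP//B3LYP-D3(BJ)/def2-SVP, in electronic energy in the gas phase, moves the barrier, counted from the minimum at the reactant end of the path, by 0.1 kcal/mol, which counts as about the same. For the other single point, going from B3LYP-D3(BJ)/def2-SVP to M06-2X/def2-TZVP//B3LYP-D3(BJ)/def2-SVP, in electronic energy in the gas phase, lowers the barrier, counted from the minimum at the reactant end of the path, by 2.1 kcal/mol.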